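Start with what the forecaster could see, and what not. It had the drawn structures, the list of bonds that change, the level and the medium. It had no number of the calculation. You are in the same position for the next few minutes, so look with me at the reactant `C[CH2:5][C:8](C)([NH2:9])[NH:6]C(=O)O`. The carbon C8 carries four different things: a methyl group, the amino nitrogen N9, the ethyl group through C5, and the nitrogen N6, which bears the carboxy group and the hydrogen H6. The products are `C/[C:8]([NH2:9])=[N:6]/C(=O)O` and ethane, `C[CH3:5]`.

What has to happen? The bond C8-C5 breaks, the bond N6-H6 breaks, and the bond C5-H6 forms. The drawn product also has a double bond where C8 and N6 were singly joined. Which atoms are involved at the saddle point? H6, N6, C8 and C5, and they form a ring of four atoms.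

Now the reasoning from the structures alone. The forecaster reasoned that a hydrogen crossing so small a ring would have an awkward, acute route. It thought that an alkyl carbon should be a poor place for a hydrogen to land, because it has no lone pair to draw the hydrogen over. The forecaster argued that the amino group on C8 and the carboxy group on N6 would ease matters somewhat. Even with that help, the barrier was expected to stay very high. The forecaster judged that cleaving the carbon-carbon bond would be the hardest part. It therefore expected the saddle point to come only once that bond was much stretched, with the hydrogen expected to have left N6 by a good distance. The transition state as a whole was expected to be late.

So much for the armchair. Let us go through the optimised structures bond by bond. Where does the ethyl group begin? The reactant minimum has C8-C5 at 1.55 Å at the reactant end of the path, and the saddle point has C8-C5 at 2.39 Å at the transition state. On this distance, the forecast of 2.20 Å for C8-C5 is 0.19 Å shorter than the calculated value.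

And the hydrogen? You find N6-H6 at 1.01 Å at the reactant end of the path, and then N6-H6 at 1.19 Å at the transition state. The forecast of 1.35 Å for N6-H6 is 0.16 Å longer than the calculated value. On the other side of the hydrogen, the new contact stands with C5-H6 at 1.59 Å, against C5-H6 at 1.10 Å at the product end of the path.

Lengths are one way to look at a saddle point; bond orders are another. A word on definitions: the charges are IAO charges and the bond orders are of Wiberg's kind, in the IAO basis, at B3LYP-D3(BJ)/def2-SVP. How far has each bond come? C8-C5 has covered 74% of the way to its product bond order at the transition state. N6-H6 has covered 41% of the way to its product bond order, and C5-H6 has covered 29% of the way to its product bond order. You can set two of the bonds side by side: the bond order of N6-H6 at the transition state, 0.53, is larger than that of C8-C5, 0.25. The amino nitrogen takes part too, with a C8-N9 bond order of 1.44 at the transition state, next to a C8-N6 bond order of 1.10. The carbon that leaves is worth a glance as well: it has a charge of -0.24 e on C5 at the reactant end of the path and a charge of -0.53 e on C5 at the transition state. Across the three bonds, on average the three forming and breaking bonds stand at 48% of their change in bond order. As to where the saddle point lies on the path, the blind forecast that the transition state would be late does not hold: the saddle point is central.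

That leaves the height of the climb. The convention comes once: what follows is electronic energy at ωB97M-V/def2-TZVP on geometries from B3LYP-D3(BJ)/def2-SVP in the gas phase wherever nothing else is named, with each barrier counted from the minimum at the reactant end of the path. What separates the two ends? The calculation gives a reaction energy of 4.5 kcal/mol in electronic energy between the minima at the two ends of the path at ωB97M-V/def2-TZVP//B3LYP-D3(BJ)/def2-SVP in the gas phase. How high is the saddle point? Here on the geometries optimised at B3LYP-D3(BJ)/def2-SVP, the saddle point's and those of the minima on both sides, the barrier in electronic energy above the minimum at the reactant end of the path in the gas phase comes to 75.2 kcal/mol at B3LYP-D3(BJ)/def2-SVP, 82.8 kcal/mol at M06-2X/def2-TZVP and 82.5 kcal/mol at ωB97M-V/def2-TZVP. For the barrier, then, the blind forecast of 62.0 kcal/mol for the barrier in electronic energy above the minimum at the reactant end of the path at ωB97M-V/def2-TZVP//B3LYP-D3(BJ)/def2-SVP in the gas phase lies 20.5 kcal/mol under the calculated value.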